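Which bonds have to be made and broken in `C[c:7]1[n:4][n:9](-c2cccc(C3OCCO3)c2)[c:2](=O)[o:6]1>>C[C:7]#[N+:4][N-:9]c1cccc(C2OCCO2)c1.O=[C:2]=[O:6]`: is it C7-O6 and N9-C2 alone? As drawn, from left to right, this step is a loss of carbon dioxide from a 1,3,4-oxadiazol-2(3H)-one to a nitrile imine.

Where do the breaking bonds lie? The reactant has one five-membered ring of reacting atoms, running C7, N4, N9, C2, O6 and back to C7. C7-O6 and N9-C2 are the two bonds that break, and both belong to this ring. No bond forms between atoms that were apart. The ring opens at two places, and the fragment that leaves holds C2, O6 and the exocyclic oxygen on C2.

What sits at the reacting atoms? C7 carries a methyl group. C2 carries the exocyclic carbonyl oxygen. N9 carries a phenyl ring, and on that ring, meta to N9, stands a dioxolane ring, bonded through the carbon between its two oxygen atoms. N4 and O6 carry no substituent. None of the bonds of the methyl group, the phenyl ring or the dioxolane ring changes.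

What is new in the two products? The five-membered ring is gone. In carbon dioxide, C2-O6 rises to a double bond, and C2 now bears two doubly bonded oxygen atoms. In the other product, C7-N4, a double bond in the reactant, is a triple bond. C7 now bears the methyl group and N4 alone, N4 has a formal positive charge, and N9 has a formal negative charge with the phenyl ring as its one substituent. N4-N9 is drawn as a single bond on both sides.

Gas phase, electronic energies, barriers from the reactant at its lowest located minimum; the geometries come from B3LYP-D3(BJ)/def2-SVP. At B3LYP-D3(BJ)/def2-SVP this step's barrier is 53.8 kcal/mol, at ωB97M-V/def2-TZVP 59.0 kcal/mol: a move by +5.2 kcal/mol. In its class, 54 steps computed alike, the same change comes to +5.6 kcal/mol in the median and to between +5.1 kcal/mol and +6.7 kcal/mol in eight of ten: this step lies inside that span. Add the class's median to a barrier at B3LYP-D3(BJ)/def2-SVP: in eight of ten or more of these steps the sum lay within 1.1 kcal/mol of the barrier at ωB97M-V/def2-TZVP; on a next step of the class allow for as much. On this step itself 53.8 kcal/mol with the median added gives 59.4 kcal/mol, 0.4 kcal/mol from the 59.0 kcal/mol at ωB97M-V/def2-TZVP: within that allowance; without the median added the miss is 5.2 kcal/mol; this step is one of the 54 steps counted.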